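Look at the labels in `[H]/N=[C:3]1/C[C:2]1(N=C)[OH:6].[CH2:4]=[CH2:7]>>[H]/N=[C:3](/C[C:2](N=C)=[O:6])[CH2:7][CH3:4]`: C4-H6 and C7-C3 have to be made, O6-H6 and C2-C3 have to be broken. A class means here the same pattern of bonds that form, break or change their order, between the same elements; its members are steps of two public data sets, computed anew.

What are the two molecules you start from? One partner, `[H]/N=[C:3]1/C[C:2]1([OH:6])N=C`, is a three-membered carbon ring, built from C2, C3 and an unlabelled methylene carbon. C3 bears a doubly bonded imine nitrogen, and that nitrogen carries one hydrogen. C2 bears two groups beyond the ring: the hydroxy group, made up of O6 and H6, and a nitrogen that is doubly bonded to a methylene carbon. The other partner, `[CH2:4]=[CH2:7]`, is ethylene, with C4 doubly bonded to C7 and hydrogens as the remaining substituents on both carbons.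

What happens to each of the reacting atoms? H6 passes from O6 to C4, and C7 becomes bonded to C3. C2-C3 breaks, and the three-membered ring opens at that bond. C2-O6 rises to a double bond, and C7-C4 drops to a single bond. Where do you find all six atoms at once? At the saddle point, where the reacting atoms C3, C2, O6, H6, C4 and C7 form a ring of six atoms, in that order around it.

And what is new in the product, `[H]/N=[C:3](\[CH2:7][CH3:4])C[C:2](=[O:6])N=C`? It is an open chain. C3 keeps its imine nitrogen and now bears an ethyl group, attached through C7, with C4 as the methyl end. C2 is now a carbonyl carbon, and the unlabelled methylene links it to C3.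

Gas phase, electronic energies, barriers from the separated molecules; the geometries come from B3LYP-D3(BJ)/def2-SVP. This step's barrier is 38.2 kcal/mol at M06-2X/def2-TZVP and 39.8 kcal/mol at ωB97M-V/def2-TZVP: it moves by +1.6 kcal/mol. The 68 steps of its class computed alike show -0.3 kcal/mol in the median for that change, eight of ten between -1.1 kcal/mol and +1.4 kcal/mol: this step lies over the upper end of that span. A small median move, -0.3 kcal/mol: what counts on a next step of this class computed alike is the allowance, 1.7 kcal/mol around the barrier at M06-2X/def2-TZVP with the median added: it held in eight of ten or more of these steps. This step's own sum, 37.9 kcal/mol, misses its barrier at ωB97M-V/def2-TZVP by 1.9 kcal/mol: more than the allowance; with nothing added the two barriers lie 1.6 kcal/mol apart; this step is itself among the 68 steps counted.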